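Here is my molecule. `[c:8]1(-[c:6]2[c:4]([C:3]([NH2:5])=O)ccc[cH:10]2)[c:1]([Br:2])c2c([o:9]1)ccc(Cn1c(c(nc1CCCC)Cl)C(=O)O)c2` I begin at the butyl chain, which sits on an imidazole ring. That ring also carries a chlorine and a carboxylic acid. One of its nitrogens leads through a methylene link to the benzene half of a benzofuran. I walk across that fused system into its five-membered ring and stop at C8. From there, the bond C6-C8 reaches out to a second benzene ring. That bond is my moving part. The step is a biaryl-type turn through the plane. I check its neighbours. Around C6-C8, C4 bears an acyl carbon, C10 bears a hydrogen, C1 bears a bromine and O9 is bare. Behind both energies and geometries stands a neural network potential named OrbMol v2.

The forecaster read the drawing. Both ring atoms flanking the bond carried substituents on one side or the other, so the forecaster judged that the start could not be flat, and placed the amide nearer O9 and H10 nearer the bromine to keep the amide and the bromine apart. The forecaster saw this motion as the kinder flat passage, with the amide against the small O9 and the hydrogen on C10 against the bromine, and thought the outward splay of the five-membered ring eased both contacts. H10 was still expected to press hard against the bromine, forcing angle bending at C6, C8 and C1. The amide was expected to turn almost perpendicular to its own ring to pass O9, losing what conjugation it had left, though an amide hydrogen pointing towards O9 might offset a little of that. Flattening also regained conjugation between the rings, which the forecaster counted as a partial refund. The forecaster settled on a barrier well above that of an unsubstituted aryl furan and far below the opposite passage, and on a starting twist that balanced the bromine contact against residual conjugation.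

Now the calculation. I go through the turn in order. At the saddle point C4 faces O9 and C10 faces C1. At the transition state the dihedral angle C4-C6-C8-C1 comes to 180°. The angle between the two ring planes is about 55° before the turn, 0° in the transition structure and about 50° after the turn. I look at the contacts. At the saddle point, where C4 meets O9, C3···O9 is down to 2.58 Å. At the transition state, where C10 meets C1, H10···Br2 is down to 2.58 Å. The group joined through C4-C3 turns as well. I check the frame of the bond. The angle C6-C8-O9 is 117° before the turn, 115° in the transition structure and 116° after the turn. C6-C8 keeps the value 1.47 Å from start to end. Now the energies. Gas-phase electronic energy is meant, counted from the starting minimum. I read a barrier of 5.1 kcal/mol. The barrier belongs to one initial conformer. Counted from the start, the final form is 1.5 kcal/mol higher. I also note 3.6 kcal/mol for the reverse step. The potential aims to copy ωB97M-V with def2-TZVPD. One boundary stays in view. Only this passage was computed, not the one that brings C4 past C1. Now I set the forecast beside all this. On the barrier the forecaster gave 5.0 kcal/mol, which is 0.1 kcal/mol too low. The guess for the twist at the start, 50°, lay about 5° too narrow.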